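`C[C@H:1]1[C:4](Oc2ccccc2)=[CH:3][CH2:6][S:2]1(=O)=O`

A methyl group and a hydrogen sit on C1, and a phenoxy group sits on the neighbouring C4, in the reaction as drawn, `C[C@H:1]1[C:4](Oc2ccccc2)=[CH:3][CH2:6][S:2]1(=O)=O>>C/[CH:1]=[C:4](/Oc1ccccc1)[CH:3]=[CH2:6].O=[S:2]=O`. As drawn, from left to right, this step is a cheletropic loss of sulfur dioxide from a 3-sulfolene to a diene. The reactant `C[C@H:1]1[C:4](Oc2ccccc2)=[CH:3][CH2:6][S:2]1(=O)=O` is built on a five-membered ring of C1, C4, C3, C6 and S2. The sulfur atom S2 carries two doubly bonded oxygen atoms, and its two ring partners are C1 and C6. C6 is a methylene carbon bonded to C3, and C3 bears one hydrogen and is doubly bonded to C4. The phenoxy oxygen is bonded directly to C4, one of the two carbons of that ring double bond, and C4 is in turn bonded to C1. C1 is drawn as a stereocentre.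

Two molecules stand on the product side. The diene `[CH2:6]=[CH:3]/[C:4](=[CH:1]\C)Oc1ccccc1` is an open chain that runs through C1, C4, C3 and C6, with the methyl group at one end of this run and a methylene end at C6. The other product, `O=[S:2]=O`, is sulfur dioxide: S2 with its two oxygen atoms and no carbon partner. C1-S2 breaks and C6-S2 breaks. No bond joins two previously unconnected atoms on the product side. C1-C4 rises to a double bond, C3-C6 rises to a double bond, and C4-C3 drops to a single bond. The stereocentre at C1 is gone in the diene, and the C1-C4 double bond is drawn with a defined geometry, the methyl group and the phenoxy group on opposite sides.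

The comparison is of electronic energies in the gas phase; both levels are run on one set of geometries, from B3LYP-D3(BJ)/def2-SVP; by reaction energy is meant the difference between the separate, relaxed molecules of the two sides. This step's reaction energy is 9.2 kcal/mol at B3LYP-D3(BJ)/def2-SVP and 19.0 kcal/mol at ωB97M-V/def2-TZVP: the reaction energy shifts by +9.8 kcal/mol. Among the 493 steps counted for this class, the median shift is +8.8 kcal/mol and eight of ten fall between +7.6 kcal/mol and +10.1 kcal/mol; this step is among those counted and lies inside that span. With a further step of this class in hand, the estimate of the reaction energy at ωB97M-V/def2-TZVP is the value at B3LYP-D3(BJ)/def2-SVP plus 8.8 kcal/mol; 1.3 kcal/mol is the margin, as far as that span reaches from the median; the margin is on the shift between the two levels alone, not on how accurate either level is. On this step: 9.2 kcal/mol plus 8.8 kcal/mol gives 18.0 kcal/mol, against 19.0 kcal/mol at ωB97M-V/def2-TZVP; the two values lie 1.0 kcal/mol apart, inside the margin.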